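`C[N+:4](C)(C)[N-:6][C:9](=[O:5])[C:8]1(C(=O)C(F)(F)F)CC1`

Study notes on one step, starting from the groups at the reacting atoms. N4 carries three methyl groups and a formal plus charge, and its neighbour N6 carries a formal minus charge. N6 is bonded to the acyl carbon C9, whose carbonyl oxygen is O5. C9 is also bonded to C8, a ring atom that bears a trifluoroacetyl group. The ring is a cyclopropane: three carbons, two of them methylene groups.

The reaction as drawn: `C[N+:4](C)(C)[N-:6][C:9](=[O:5])[C:8]1(C(=O)C(F)(F)F)CC1>>C[N:4](C)C.O=C(C(F)(F)F)[C:8]1([N:6]=[C:9]=[O:5])CC1`. As drawn, from left to right, this step is a Curtius-type rearrangement of an N-acyl aminimide, the carbon group passing from the acyl carbon to nitrogen as the tertiary amine leaves.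

The left side is one molecule, `C[N+:4](C)(C)[N-:6][C:9](=[O:5])[C:8]1(C(=O)C(F)(F)F)CC1`, neutral overall, with its two opposite formal charges on adjacent nitrogens. The right side is two molecules. One is trimethylamine, `C[N:4](C)C`, where N4 is an uncharged nitrogen. The other is an isocyanate, `[O:5]=[C:9]=[N:6][C:8]1(C(=O)C(F)(F)F)CC1`, with the chain C8, N6, C9, O5 and no formal charges.

On the product side, C8-N6 is the new bond. C8-C9 is lost, and N6-N4 breaks, which separates the two product molecules. C9-N6 rises to a double bond. N6 has two bonded neighbours on each side: N4 and C9 on the left, C8 and C9 on the right. C9 has three bonded neighbours on the left and two on the right, N6 and O5. On the right, C8 bears N6 and the trifluoroacetyl group on the same ring atom.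

Each reaction energy is taken between the separate, relaxed molecules of the two sides; one set of geometries, optimised at B3LYP-D3(BJ)/def2-SVP, serves both levels; the comparison is of electronic energies in the gas phase. For this step the calculation gives a reaction energy of -9.6 kcal/mol at B3LYP-D3(BJ)/def2-SVP and of -7.1 kcal/mol at ωB97M-V/def2-TZVP: the reaction energy shifts by +2.5 kcal/mol. Within the class, over 33 counted steps, the same change of level shifts the reaction energy by +3.1 kcal/mol in the median, by +2.3 kcal/mol to +3.3 kcal/mol in eight of ten; this step is among those counted and lies inside that span. As to a further step of the class, add 3.1 kcal/mol to its reaction energy at B3LYP-D3(BJ)/def2-SVP to estimate the one at ωB97M-V/def2-TZVP, usually to within 0.8 kcal/mol (how far that span reaches from its median); such a margin covers the move from one level to the other and says nothing of the error left at the second. On this step: -9.6 kcal/mol plus 3.1 kcal/mol gives -6.5 kcal/mol; at ωB97M-V/def2-TZVP the calculation gives -7.1 kcal/mol, 0.6 kcal/mol away, inside the margin; the rule aside, 2.5 kcal/mol separates the value at B3LYP-D3(BJ)/def2-SVP from the value at ωB97M-V/def2-TZVP.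

How often such an estimate holds was counted on some computed cases of the class; for further cases it may hold less often.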